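`CS[C:2](=[S:5])[O:3][C@H:6](C=O)[CH2:1]c1ccco1`

H1-S5 has to be made, and H1-C1 and C6-O3 have to be broken, in `CS[C:2](=[S:5])[O:3][C@H:6](C=O)[CH2:1]c1ccco1>>CS[C:2]([SH:5])=[O:3].O=C/[CH:6]=[CH:1]\c1ccco1`. As drawn, from left to right, this step is a Chugaev elimination. On the left stands a single molecule, `CS[C:2](=[S:5])[O:3][C@H:6](C=O)[CH2:1]c1ccco1`. Its C2 carries a methylthio group, a double bond to the sulfur S5 and a single bond to O3. O3 is tied to C6, a stereocentre that also bears one hydrogen and an aldehyde group. Beside C6 sits C1, a methylene carbon bearing a furan ring through the ring carbon beside the ring oxygen, and H1 is one of its two hydrogens. On the right stand two separate molecules. `CS[C:2](=[O:3])[SH:5]` is the sulfur-bearing one, with the methylthio group on C2 and the former H1 on S5. `O=C/[CH:6]=[CH:1]\c1ccco1` is the other one, with the aldehyde group on C6 and the furan ring on C1, the two drawn cis across C1-C6. C1-C6 rises to a double bond, O3-C2 rises to a double bond, and C2-S5 drops to a single bond. A reaction energy is the difference between the separate, relaxed molecules of the two sides; both levels are run on one set of geometries, from B3LYP-D3(BJ)/def2-SVP; all energies are electronic energies in the gas phase. This step's reaction energy is 5.8 kcal/mol at B3LYP-D3(BJ)/def2-SVP and 0.9 kcal/mol at B3LYP-D3(BJ)/def2-TZVP, a shift of -4.9 kcal/mol. Within the class, over 224 counted steps, the same change of level shifts the reaction energy by -6.0 kcal/mol in the median, by -7.4 kcal/mol to -5.0 kcal/mol in eight of ten; this step, one of those counted, lies over that span. On a further step of the class, the estimate of the reaction energy at B3LYP-D3(BJ)/def2-TZVP is the value at B3LYP-D3(BJ)/def2-SVP less 6.0 kcal/mol, with a margin of 1.4 kcal/mol (how far that span reaches from its median); what the margin covers is the shift's spread among the counted steps, not the error of either level. On this step: 5.8 kcal/mol less 6.0 kcal/mol gives -0.2 kcal/mol; at B3LYP-D3(BJ)/def2-TZVP the calculation gives 0.9 kcal/mol, 1.1 kcal/mol away, inside the margin; without the median shift the two values lie 4.9 kcal/mol apart; a step beyond the span's end nearer the median can still lie inside the margin, which is the span's longer side. B3LYP-D3(BJ)/def2-TZVP puts this step's reaction energy too low: on the same geometries ωB97M-V/def2-TZVP gives +9.0 kcal/mol.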